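Ethanol meets a ketone whose carbonyl carbon carries a difluoromethyl group on one side and a benzene ring with a methoxy group on the other: `C[CH2:1][OH:7].COc1cccc([C:3](C(F)F)=[O:4])c1>>C[CH:1]=[O:7].COc1cccc([C@H:3](C(F)F)[OH:4])c1`. The step drawn here, read from left to right, is an uncatalysed transfer of two hydrogens from an alcohol to a carbonyl group.

In ethanol, the reacting carbon C1 is joined to a methyl group, to the oxygen O7, to a second hydrogen and to H1. O7 carries H7. In the ketone, the carbonyl carbon C3 is double-bonded to O4. Its other two neighbours are the carbon of the difluoromethyl group, which holds two fluorines and one hydrogen, and a carbon of the six-membered benzene ring. The methoxy group stands on that ring, meta to the ring carbon that holds C3.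

H1 leaves C1 and passes to C3: H1-C1 breaks and H1-C3 forms. In the same step, H7 leaves O7 and passes to O4: O7-H7 breaks and H7-O4 forms. C1-O7 rises to a double bond, and C1 becomes the carbonyl carbon of acetaldehyde. C3-O4 drops to a single bond. C3 has three neighbours in the ketone and four in the alcohol drawn as the product: the former H1, O4, the difluoromethyl carbon and the ring carbon. These four differ from one another, and the product is drawn with one configuration at C3.

All barriers rest on electronic energies from B3LYP-D3(BJ)/def2-SVP; nothing was optimised in a solvent model: the gas-phase geometries are kept, and the energy in such a model is computed on them as they are; barriers are heights above the separated molecules. From the gas phase to a conductor-like polarizable continuum model of acetonitrile this step's barrier goes from 18.8 kcal/mol to 20.5 kcal/mol: a change of +1.7 kcal/mol. Taking the 249 counted steps of the class together, the shifts centre on a median of +2.4 kcal/mol, with eight of ten inside +1.7 kcal/mol to +3.0 kcal/mol; this step belongs to those counted and lies at the lower edge of that span. For a further step that belongs to this class, add 2.4 kcal/mol to the value in the gas phase, and the result estimates that step's barrier in the conductor-like model of acetonitrile, plus or minus 0.7 kcal/mol, the span's greatest distance from the median; the margin speaks of the shift alone and leaves open whether the continuum model is right. Taking this step as the case, 18.8 kcal/mol plus 2.4 kcal/mol is 21.2 kcal/mol, and the calculation in the conductor-like model of acetonitrile has 20.5 kcal/mol, so that 0.7 kcal/mol lies between the two, inside the margin; the barrier in the gas phase, left as it is, lies 1.7 kcal/mol from the value computed in the conductor-like model of acetonitrile. With the geometries unchanged, a better level, ωB97M-V/def2-TZVP, gives this step a gas-phase barrier of 27.7 kcal/mol.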